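Look at what sits on the reacting atoms. In `C/[CH:5]=[S+:8]/[O-:9]` the carbon C5 carries a methyl group and one hydrogen and is double-bonded to S8, and S8 carries O9. In `FC(F)(F)[C:6]1=[CH:3]CCCC1` the double bond lies in a six-membered ring, between C3 and C6. C6 carries the trifluoromethyl group, and C3 carries one hydrogen.

The step as drawn is `C/[CH:5]=[S+:8]/[O-:9].FC(F)(F)[C:6]1=[CH:3]CCCC1>>C[C@H:5]1[S:8][O:9][C@:6]2(C(F)(F)F)CCCC[C@H:3]12`. As drawn, from left to right, this step is a 1,3-dipolar cycloaddition of a sulfine (a thiocarbonyl oxide) to an alkene. The group on the reacting carbon of the ring sits under the dipole's middle atom, and the ring that holds the reacting double bond points away from that atom. C5-C3 forms and O9-C6 forms in the same step, while C5-S8 and C3-C6 each drop to a single bond. The product holds a five-membered ring of C5, S8, O9, C6 and C3, fused to the six-membered ring.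

The forecaster reasoned that a sulfine should be a fairly reactive partner. It expected the alkene to offer resistance because it has three substituents and only mild activation. C6 would have to become a quaternary carbon, and the forecaster thought that this should add to the cost. On the overall energy, the forecaster reasoned that swapping two pi bonds for two single bonds should release plenty of energy. It expected the weak oxygen-sulfur single bond and the fused ring frame to give some of that back.

To put energies on this, the level is ωB97M-V/def2-TZVP//B3LYP-D3(BJ)/def2-SVP in the gas phase and the energies are given in electronic energy, unless something else is named; a barrier is counted from the separated molecules. The calculation gives a 21.7 kcal/mol barrier in electronic energy above the separated molecules at ωB97M-V/def2-TZVP//B3LYP-D3(BJ)/def2-SVP in the gas phase. The blind forecast of 22.0 kcal/mol for the barrier in electronic energy above the separated molecules at ωB97M-V/def2-TZVP//B3LYP-D3(BJ)/def2-SVP in the gas phase came out 0.3 kcal/mol too high, which counts as a hit.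

The same saddle point can be quoted in other kinds of energy. The next entry is a 23.0 kcal/mol barrier in electronic energy with zero-point energy above the separated molecules at ωB97M-V/def2-TZVP//B3LYP-D3(BJ)/def2-SVP in the gas phase. The enthalpy of activation is the heat that has to go in to bring the starting molecules up to the saddle point, with vibrational and thermal energy counted in. Here the calculation has a 22.3 kcal/mol barrier in enthalpy above the separated molecules at ωB97M-V/def2-TZVP//B3LYP-D3(BJ)/def2-SVP in the gas phase. Free energy comes next, with a 36.6 kcal/mol barrier in free energy (harmonic, 1 atm) above the separated molecules at ωB97M-V/def2-TZVP//B3LYP-D3(BJ)/def2-SVP in the gas phase. Swapping the treatment of the low modes gives a 36.9 kcal/mol barrier in free energy (low modes after Grimme, 1 atm) above the separated molecules at ωB97M-V/def2-TZVP//B3LYP-D3(BJ)/def2-SVP in the gas phase. Changing the standard state brings a 34.7 kcal/mol barrier in free energy (harmonic, 1 M) above the separated molecules at ωB97M-V/def2-TZVP//B3LYP-D3(BJ)/def2-SVP in the gas phase and a 35.0 kcal/mol barrier in free energy (low modes after Grimme, 1 M) above the separated molecules at ωB97M-V/def2-TZVP//B3LYP-D3(BJ)/def2-SVP in the gas phase.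

The level of theory is the other thing a chemist can vary on fixed geometries. On the geometries optimised at B3LYP-D3(BJ)/def2-SVP, the saddle point's and those of the minima on both sides, the barrier in electronic energy above the separated molecules in the gas phase comes to 10.3 kcal/mol at B3LYP-D3(BJ)/def2-SVP, 10.6 kcal/mol at B3LYP-D3(BJ)/6-31G(d), 20.3 kcal/mol at B3LYP-D3(BJ)/def2-TZVP, 18.4 kcal/mol at ωB97X-D/6-311+G(d,p) and 21.7 kcal/mol at ωB97M-V/def2-TZVP. Against the geometry's own level, in electronic energy in the gas phase, the change from B3LYP-D3(BJ)/def2-SVP to B3LYP-D3(BJ)/6-31G(d)//B3LYP-D3(BJ)/def2-SVP moves the barrier, counted from the separated molecules, by 0.3 kcal/mol, which counts as about the same. Staying with the same functional, in electronic energy in the gas phase, the change from B3LYP-D3(BJ)/def2-SVP to B3LYP-D3(BJ)/def2-TZVP//B3LYP-D3(BJ)/def2-SVP raises the barrier, counted from the separated molecules, by 10.0 kcal/mol. A change of functional and basis set is the remaining case: in electronic energy in the gas phase, the change from B3LYP-D3(BJ)/def2-SVP to ωB97X-D/6-311+G(d,p)//B3LYP-D3(BJ)/def2-SVP raises the barrier, counted from the separated molecules, by 8.1 kcal/mol.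

Past the saddle point lies the product. The path has a reaction energy in electronic energy between the minima at the two ends of the path at ωB97M-V/def2-TZVP//B3LYP-D3(BJ)/def2-SVP in the gas phase that comes to -28.4 kcal/mol. The calculation also finds a reaction energy in electronic energy between the separate, relaxed molecules of the two sides at ωB97M-V/def2-TZVP//B3LYP-D3(BJ)/def2-SVP in the gas phase that comes to -33.8 kcal/mol. The blind forecast of -28.0 kcal/mol for the reaction energy in electronic energy between the separate, relaxed molecules of the two sides at ωB97M-V/def2-TZVP//B3LYP-D3(BJ)/def2-SVP in the gas phase came out 5.8 kcal/mol too high.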